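The acetyl member: `CC(=O)[C@@H:6]1[CH:3]=[CH:4][CH2:8][N:1]=[N:2]1>>CC(=O)/[CH:6]=[CH:3]\[CH:4]=[CH2:8].[N:1]#[N:2]`

The methyl member: `C[C@H:6]1[CH:3]=[CH:4][CH2:8][N:1]=[N:2]1>>C/[CH:6]=[CH:3]\[CH:4]=[CH2:8].[N:1]#[N:2]`

Each of the two reactions drawn here, read from left to right, is a retro-Diels-Alder loss of dinitrogen from a 3,6-dihydropyridazine to a diene.

Both members start from the same six-membered ring, closed by C6, C3, C4, C8, N1 and N2, with double bonds at C3-C4 and N1-N2. C8 is a methylene carbon, and C6 carries one hydrogen and one substituent. Two ring bonds break, C6-N2 and C8-N1, and no bond forms between atoms that were apart. C3-C4 drops to a single bond, C6-C3 rises to a double bond, C4-C8 rises to a double bond, and N1-N2 rises to a triple bond. The one group changed is the substituent on C6, an atom that loses a bond: an acetyl group, attached through its carbonyl carbon, in the acetyl member and a methyl group in the methyl member. The products are dinitrogen, from N1 and N2, and an open-chain diene running C6, C3, C4, C8, which still bears that group on C6.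

The two barriers have the same kind of zero: the reactant at its lowest located minimum; every barrier below is an electronic energy at B3LYP-D3(BJ)/def2-SVP; each structure is the one optimised in the gas phase, with the solvent model added by a single-point calculation; a gap is called only where it is larger than 1.0 kcal/mol.

In the gas phase one finds a barrier of 7.5 kcal/mol for the acetyl member and of 11.9 kcal/mol for the methyl member; between the two lies a gap of 4.4 kcal/mol, the acetyl member being the lower.

In a conductor-like polarizable continuum model of acetonitrile, the acetyl member has a barrier of 9.7 kcal/mol and the methyl member one of 14.1 kcal/mol: the acetyl member has the lower barrier, by 4.4 kcal/mol.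

The change from the gas phase to the conductor-like model of acetonitrile moves the acetyl member's barrier by +2.2 kcal/mol and the methyl member's by +2.2 kcal/mol: taken as the methyl member's barrier less the acetyl member's, the gap is +4.4 kcal/mol before the change and after, the same to the tenth.

Among 315 counted pairs that 253 reactions of the class form, the same change of medium moves a barrier by 1.9 kcal/mol in the median and a pair's gap by 0.4 kcal/mol, sizes without sign; eight of ten gaps move by 0.8 kcal/mol or less; 144 of the pairs have a gap that is called in the gas phase: in the conductor-like model of acetonitrile the order is kept in 124 of these, turned round in 1 and too close to call in 19; this pair is among those counted.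

With a further pair of the class in view, the gap in the gas phase carries over to the conductor-like model of acetonitrile as it is, within 0.8 kcal/mol in eight cases of ten; the barriers themselves move at least twice as far: 1.9 kcal/mol in the median against 0.4 kcal/mol; none of these numbers says how accurate the continuum model is.

For this pair the gap's move is 0.0 kcal/mol: within the 0.8 kcal/mol that covers eight cases of ten; the order of the two holds, with the acetyl member the lower in the gas phase as in the conductor-like model of acetonitrile.

How often such an estimate holds was counted on some computed cases of the class; for further cases it may hold less often.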